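How far have the two new bonds come at the transition state of this step, and how high is its barrier? The step as drawn is `C1CC1[N+:4](=[CH2:2])[O-:3].C/[N:9]=[CH:6]/CCC#N>>C[N:9]1[CH2:2][N:4](C2CC2)[O:3][C@H:6]1CCC#N`. The step drawn here, read from left to right, is a 1,3-dipolar cycloaddition of a nitrone to an imine. Partner A is `[CH2:2]=[N+:4]([O-:3])C1CC1`, which bears C2, O3 and N4, and partner B is `C/[N:9]=[CH:6]/CCC#N`, which bears C6 and N9.

In partner A, C2 is doubly bonded to N4, and N4, which bears the formal positive charge, also holds O3, with the formal negative charge, and a three-membered carbon ring. In partner B, N9 bears a methyl group and is doubly bonded to C6, and C6 bears a two-carbon chain that ends in the cyano group. Two bonds form, C2-N9 and O3-C6, and these close a five-membered ring. C2-N4 drops to a single bond, and so does N9-C6.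

The reacting atoms form a ring of five in an exo transition state, which has a single imaginary frequency of 439i cm-1. The saddle point shows C2-N9 at 2.00 Å and O3-C6 at 1.99 Å at the transition state. Set beside these stand C2-N9 at 1.46 Å at the product end of the path and O3-C6 at 1.43 Å.

Which of the two new bonds has come further? The bond orders are of Wiberg's kind, in the IAO basis and the charges are IAO charges, at B3LYP-D3(BJ)/def2-SVP. On that measure, C2-N9 stands at 46% of its change in bond order at the transition state, and O3-C6 stands at 45% of its change in bond order. At the transition state, C2-N9 and O3-C6 are about equally far along. The double bonds drawn in the partners appear as C2-N4 with a bond order of 1.37 at the transition state and N9-C6 with a bond order of 1.45. Where does this point lie between the two ends? This is a central transition state. The step has a synchronicity of 0.98 at the transition state, and along the path the bonds change in one stage.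

Which partner gives electrons on the way there? Partner A has given up 0.03 e of charge at the transition state, and partner B has taken up 0.03 e of charge at the transition state.

Now the energies. Here the level is M06-2X/def2-TZVP//B3LYP-D3(BJ)/def2-SVP in the gas phase, energies are told in free energy (low modes after Grimme, 1 M) and a barrier is measured from the complex of the two partners, save where something else is named. How high is the climb? The calculation gives a 22.7 kcal/mol barrier above the complex of the two partners, in free energy (low modes after Grimme, 1 M) at M06-2X/def2-TZVP//B3LYP-D3(BJ)/def2-SVP in the gas phase. What does it cost, in electronic energy, to bend each partner into shape, and what comes back from their contact? The 24.1 kcal/mol of electronic energy to distort partner A, the 15.1 kcal/mol of electronic energy to distort partner B and the electronic interaction energy of -25.5 kcal/mol between them add up to the barrier of 13.7 kcal/mol in electronic energy above the separated molecules at B3LYP-D3(BJ)/def2-SVP in the gas phase. Where does the step end? The closure of the ring comes with a reaction energy that comes to -14.3 kcal/mol between the minima at the two ends of the path, in free energy (low modes after Grimme, 1 M) at M06-2X/def2-TZVP//B3LYP-D3(BJ)/def2-SVP in the gas phase.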